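How high is the barrier when this nitrone adds to this alkyne, and what does "the barrier" mean here?

Let's start with the drawing: `C/[CH:5]=[N+:4](/C)[O-:1].C[C:3]#[C:7]C1CCC1>>C[C@H:5]1[N:4](C)[O:1][C:7](C2CCC2)=[C:3]1C`. On the nitrone, C5 carries a methyl group and one hydrogen, N4 carries a second methyl group, and O1 bears the negative charge. On the alkyne, C3 bears a methyl group and C7 bears a cyclobutyl ring. Two bonds must form, C5-C3 and O1-C7, and C5-N4 drops to a single bond.

The step drawn here, read from left to right, is a 1,3-dipolar cycloaddition of a nitrone to an alkyne.

The forecaster reasoned that neither partner carried a strongly withdrawing or donating group. The forecaster expected an alkyne to have a slightly higher barrier than an alkene because its carbons should bend more on the way to the transition state. It reasoned that two new sigma bonds would replace one pi bond of the triple bond, and it expected a strongly negative reaction energy.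

Now we need a common convention: the level is ωB97M-V/def2-TZVP//B3LYP-D3(BJ)/def2-SVP in the gas phase, the energies are given in electronic energy and a barrier is counted from the separated molecules, unless something else is named. The calculation finds a barrier that comes to 16.2 kcal/mol in electronic energy above the separated molecules at ωB97M-V/def2-TZVP//B3LYP-D3(BJ)/def2-SVP in the gas phase. As to the height of this climb, the blind forecast of 17.5 kcal/mol for the barrier in electronic energy above the separated molecules at ωB97M-V/def2-TZVP//B3LYP-D3(BJ)/def2-SVP in the gas phase was 1.3 kcal/mol too high, which counts as a hit.

Next we can change the kind of energy. Zero-point energy comes first, with a barrier that comes to 17.5 kcal/mol in electronic energy with zero-point energy above the separated molecules at ωB97M-V/def2-TZVP//B3LYP-D3(BJ)/def2-SVP in the gas phase. Enthalpy then gives a barrier that comes to 16.8 kcal/mol in enthalpy above the separated molecules at ωB97M-V/def2-TZVP//B3LYP-D3(BJ)/def2-SVP in the gas phase.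

The free energy of activation is the free-energy difference between the saddle point and the starting molecules, the quantity that governs the rate of a step. The harmonic treatment yields a barrier that comes to 31.9 kcal/mol in free energy (harmonic, 1 atm) above the separated molecules at ωB97M-V/def2-TZVP//B3LYP-D3(BJ)/def2-SVP in the gas phase. Treating the low modes after Grimme brings a barrier that comes to 31.6 kcal/mol in free energy (low modes after Grimme, 1 atm) above the separated molecules at ωB97M-V/def2-TZVP//B3LYP-D3(BJ)/def2-SVP in the gas phase. The standard state is the last choice: the harmonic treatment arrives at a barrier that comes to 30.0 kcal/mol in free energy (harmonic, 1 M) above the separated molecules at ωB97M-V/def2-TZVP//B3LYP-D3(BJ)/def2-SVP in the gas phase. With the Grimme treatment, the same choice leads to a barrier that comes to 29.8 kcal/mol in free energy (low modes after Grimme, 1 M) above the separated molecules at ωB97M-V/def2-TZVP//B3LYP-D3(BJ)/def2-SVP in the gas phase.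

So far, every count has begun at the separated molecules. The two partners also form a complex, and that minimum at the reactant end of the path is a second starting point. From there, the calculation has a barrier that comes to 22.1 kcal/mol in electronic energy above the complex of the two partners at ωB97M-V/def2-TZVP//B3LYP-D3(BJ)/def2-SVP in the gas phase. The same starting point, with the low modes after Grimme, brings a barrier that comes to 24.5 kcal/mol in free energy (low modes after Grimme, 1 atm) above the complex of the two partners at ωB97M-V/def2-TZVP//B3LYP-D3(BJ)/def2-SVP in the gas phase.

The two zeros can also be set directly side by side. Counted from the complex of the two partners the barrier in electronic energy at B3LYP-D3(BJ)/def2-SVP in the gas phase is 8.1 kcal/mol higher than counted from the separated molecules. One caution: in a basis of this size each partner borrows the other's basis functions once the two are close, which lowers the complex and the transition state by a few kcal/mol against the separated molecules (basis-set superposition).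

Where does the step lead? It closes the five-membered ring of `CC1=C(C2CCC2)ON(C)[C@@H]1C`. The path ends with a reaction energy of -40.6 kcal/mol in electronic energy between the minima at the two ends of the path at ωB97M-V/def2-TZVP//B3LYP-D3(BJ)/def2-SVP in the gas phase. The same path also carries a reaction energy of -37.1 kcal/mol in electronic energy between the minima at the two ends of the path at B3LYP-D3(BJ)/def2-SVP in the gas phase. The separate molecules show a reaction energy of -48.0 kcal/mol in electronic energy between the separate, relaxed molecules of the two sides at ωB97M-V/def2-TZVP//B3LYP-D3(BJ)/def2-SVP in the gas phase. The blind forecast of -45.0 kcal/mol for the reaction energy in electronic energy between the separate, relaxed molecules of the two sides at ωB97M-V/def2-TZVP//B3LYP-D3(BJ)/def2-SVP in the gas phase was 3.0 kcal/mol too high.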